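Look at the two structures with me and ask what the forecaster thought on first seeing them. The forecaster pictured an acyl transfer within one molecule, in which the carbamoyl carbon would swap the nitrogen for the terminal methylene carbon. It reasoned that the hydroxyl group would make the methylene carbon the attacking partner toward the carbonyl carbon. The forecaster argued that the oxygen and the amino group on the carbonyl carbon would steady that carbon while it is shared between two neighbours. It thought that the nitrogen would take up the developing double bond as its bond to the carbonyl carbon lengthens.

Now read the drawings yourself. The reactant is `C[N:6]([C:4](N)=O)[C:7](O)=[CH2:9]` and the product is `C/[N:6]=[C:7](\O)[CH2:9][C:4](N)=O`. Which bonds change? C4-N6 breaks. C9-C4 forms. C9-C7 drops to a single bond. C7-N6 rises to a double bond. The reacting atoms C4, N6, C7 and C9 form a ring of four atoms at the transition state.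

What did the forecaster make of that small ring? The forecaster reasoned that a four-centre transfer would give poor overlap between the breaking and the forming bond, so the barrier should be a demanding one. It thought that the pairing of the enol unit with the carbamoyl group would soften that barrier somewhat. The forecaster judged the exchange of an enol and an amide bond for a carbon-carbon bond and an imidic acid to be mildly favourable. It concluded that the transition state should therefore be central, with the old bond stretched but unsevered and that the new bond would be partly made, both of like partial character.

Then to the calculation, geometry before energy. The saddle point shows lengths of 1.57 Å for C4-N6 and 2.06 Å for C9-C4 at the transition state. How strong are these contacts? A word on terms: by bond order is meant the Wiberg bond order in the IAO basis, by charge the IAO charge, at B3LYP-D3(BJ)/def2-SVP on the data set's geometries. The calculation gives C4-N6 with a bond order of 0.72 at the transition state and C9-C4 with a bond order of 0.45. It thus shows the two bonds to be less alike in partial character than was forecast, with the old bond the stronger. Around the rest of the ring it gives C9-C7 with a bond order of 1.11 and C7-N6 with a bond order of 1.54. On how much each has changed: C4-N6 has made 34% of its change in bond order, and C9-C4 has made 46% of its change in bond order. You can also note that on average the two forming and breaking bonds stand at 40% of their change in bond order. Where does the charge sit? The calculation puts a charge of 0.48 e on C4, a charge of -0.55 e on C9 and a charge of -0.13 e on N6.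

How high is the saddle point? For the energies you need the convention: the level is B3LYP-D3/TZVP in the gas phase and the energies are given in electronic energy, unless something else is named; a barrier is counted from the reactant as the data set optimised it on its own. Bond orders and charges are ours, at B3LYP-D3(BJ)/def2-SVP on the geometries of the RGD1 data set; the energies are that set's own, at B3LYP-D3/TZVP; the set assigned the saddle point to this reaction with a trained classifier, and it reports no path followed from it at a DFT level. The data set lists this step in the opposite direction: the side told here as the reactant is the one that it lists as the product, and the barrier told here is counted from the data set's own energies of the saddle point and of that side. The calculation gives a barrier in electronic energy at B3LYP-D3/TZVP in the gas phase (above the reactant as the data set optimised it on its own) that comes to 49.8 kcal/mol. Between the two sides it gives a reaction energy of -9.3 kcal/mol in electronic energy at B3LYP-D3/TZVP in the gas phase (between the molecules of the two sides, each as the data set optimised it on its own). For the way back it gives a 59.2 kcal/mol reverse barrier in electronic energy at B3LYP-D3/TZVP in the gas phase (above the product as the data set optimised it on its own).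

Now take the items one by one. On the barrier: the blind forecast of 35.0 kcal/mol for the barrier in electronic energy at B3LYP-D3/TZVP in the gas phase (above the reactant as the data set optimised it on its own) lies 14.8 kcal/mol under the calculated value. On the breaking bond: the blind forecast of 1.90 Å for C4-N6 at the transition state is 0.33 Å longer than the calculated value. On the forming bond: the forecast of 2.10 Å for C9-C4 is 0.04 Å longer than the calculated value and counts as a hit. On the position of the transition state: the blind forecast that the transition state would be central holds: the transition state is central.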